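What exactly sits on the reacting atoms? In `C[C:2](C)=[S+:8][O-:4]`, C2 carries two methyl groups and is doubly bonded to S8, which bears a formal positive charge; O4, bonded to S8, bears the formal negative charge. In the alkyne `[CH:3]#[C:5]C(F)(F)F`, C5 carries the trifluoromethyl group and C3 carries the hydrogen.

What has to change on the way to `C[C:2]1(C)[S:8][O:4][CH:3]=[C:5]1C(F)(F)F`? C2-C5 forms and O4-C3 forms. C2-S8 drops to a single bond, and C5-C3 drops to a double bond. As drawn, the product holds a ring of five atoms: C2, C5, C3, O4 and S8.

Before any energy can be trusted, what was actually optimised? At the saddle point of this step the reacting atoms form a ring of five atoms. That saddle point and the minima on both sides were optimised at B3LYP-D3(BJ)/def2-SVP, and every other level named here is a single point on those geometries.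

So what remains open? How far does the barrier depend on the level, and in which direction at each one? What is its height at each level? And what of the reaction energy?

The level is B3LYP-D3(BJ)/def2-SVP in the gas phase and the energies are given in electronic energy, unless something else is named; a barrier is counted from the separated molecules.

Begin with the change of basis set alone, where going from B3LYP-D3(BJ)/def2-SVP to B3LYP-D3(BJ)/def2-TZVP//B3LYP-D3(BJ)/def2-SVP, in electronic energy in the gas phase, raises the barrier, counted from the separated molecules, by 9.5 kcal/mol. Does the number stay put when the functional changes as well? Going from B3LYP-D3(BJ)/def2-SVP to M06-2X/def2-TZVP//B3LYP-D3(BJ)/def2-SVP, in electronic energy in the gas phase, raises the barrier, counted from the separated molecules, by 11.2 kcal/mol. And the remaining level? Going from B3LYP-D3(BJ)/def2-SVP to ωB97X-D/6-311+G(d,p)//B3LYP-D3(BJ)/def2-SVP, in electronic energy in the gas phase, raises the barrier, counted from the separated molecules, by 7.7 kcal/mol.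

Those are differences, and a sceptic also wants the heights themselves. What are they? On the geometries optimised at B3LYP-D3(BJ)/def2-SVP, the saddle point's and those of the minima on both sides, the barrier in electronic energy above the separated molecules in the gas phase comes to 8.2 kcal/mol at B3LYP-D3(BJ)/def2-SVP, 17.6 kcal/mol at B3LYP-D3(BJ)/def2-TZVP, 19.4 kcal/mol at M06-2X/def2-TZVP and 15.9 kcal/mol at ωB97X-D/6-311+G(d,p).

One question is left: how much energy separates the two sides of the step? The calculation puts it at a reaction energy of -68.0 kcal/mol in electronic energy between the separate, relaxed molecules of the two sides at B3LYP-D3(BJ)/def2-SVP in the gas phase. Next comes a reaction energy of -47.9 kcal/mol in electronic energy between the separate, relaxed molecules of the two sides at B3LYP-D3(BJ)/def2-TZVP//B3LYP-D3(BJ)/def2-SVP in the gas phase. Then stands a reaction energy of -55.0 kcal/mol in electronic energy between the separate, relaxed molecules of the two sides at M06-2X/def2-TZVP//B3LYP-D3(BJ)/def2-SVP in the gas phase. The last entry is a reaction energy of -63.1 kcal/mol in electronic energy between the separate, relaxed molecules of the two sides at ωB97X-D/6-311+G(d,p)//B3LYP-D3(BJ)/def2-SVP in the gas phase.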